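The alkyne `C[C:7]#[CH:9]` carries a methyl group on C7 and a hydrogen on the terminal carbon C9. Its partner `C1CCC([S:4][OH:2])C1` has a cyclopentyl ring on S4, and S4 is joined to O2, which bears H2. The whole change as drawn is `C[C:7]#[CH:9].C1CCC([S:4][OH:2])C1>>C/[CH:7]=[CH:9]/[S@:4](C1CCCC1)=[O:2]`. As drawn, from left to right, this step is a syn addition of a sulfenic acid to an alkyne over five centres, giving the vinyl sulfoxide. Two bonds form, C7-H2 and C9-S4, and one breaks, O2-H2. H2 thus moves from the oxygen to the carbon with the methyl group, and the sulfur, which keeps its ring and its oxygen, becomes attached to the terminal carbon. C7-C9 is drawn triple on the left and double on the right, and S4-O2 goes from single to double.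

How high does the saddle point of this change lie? From which starting point is that height counted? What becomes of the number when the method changes and the structures stay as they are?

The setting, unless another is named: electronic energy, ωB97M-V/def2-TZVP//B3LYP-D3(BJ)/def2-SVP, the gas phase, with a barrier measured from the separated molecules. The calculation arrives at a barrier that comes to 17.0 kcal/mol above the separated molecules, in electronic energy at ωB97M-V/def2-TZVP//B3LYP-D3(BJ)/def2-SVP in the gas phase. The two partners also form a complex, a minimum at the reactant end of the path, and this offers a second place to begin the count. The same saddle point then carries a barrier that comes to 23.0 kcal/mol above the complex of the two partners, in electronic energy at ωB97M-V/def2-TZVP//B3LYP-D3(BJ)/def2-SVP in the gas phase. The distance between the two zeros also has a value at the level that supplied the geometries. Counted from the complex of the two partners the barrier in electronic energy at B3LYP-D3(BJ)/def2-SVP in the gas phase is 8.3 kcal/mol higher than counted from the separated molecules. One caution: in a basis of this size each partner borrows the other's basis functions once the two are close, which lowers the complex and the transition state by a few kcal/mol against the separated molecules (basis-set superposition).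

The next question concerns the method. Keeping the structures of the saddle point and of the minima on both sides as B3LYP-D3(BJ)/def2-SVP gave them, the barrier in electronic energy above the separated molecules in the gas phase is 11.1 kcal/mol at B3LYP-D3(BJ)/def2-SVP, 17.7 kcal/mol at M06-2X/def2-TZVP, 8.4 kcal/mol at PBE0-D3(BJ)/def2-SVP, 9.3 kcal/mol at PBE0-D3(BJ)/def2-TZVP and 17.0 kcal/mol at ωB97M-V/def2-TZVP. Each of these entries can also be read as a shift against the level of the geometries. For the first functional, with B3LYP-D3(BJ)/def2-SVP as the reference, M06-2X/def2-TZVP//B3LYP-D3(BJ)/def2-SVP gives a barrier, counted from the separated molecules, that is 6.6 kcal/mol higher, in electronic energy in the gas phase. The remaining two shifts belong to one functional in two basis sets. In the smaller basis, with B3LYP-D3(BJ)/def2-SVP as the reference, PBE0-D3(BJ)/def2-SVP//B3LYP-D3(BJ)/def2-SVP gives a barrier, counted from the separated molecules, that is 2.7 kcal/mol lower, in electronic energy in the gas phase. In the triple-zeta basis, with B3LYP-D3(BJ)/def2-SVP as the reference, PBE0-D3(BJ)/def2-TZVP//B3LYP-D3(BJ)/def2-SVP gives a barrier, counted from the separated molecules, that is 1.8 kcal/mol lower, in electronic energy in the gas phase.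

Where does the step lead? The step has a -23.6 kcal/mol reaction energy between the minima at the two ends of the path, in electronic energy at ωB97M-V/def2-TZVP//B3LYP-D3(BJ)/def2-SVP in the gas phase. The calculation also gives a -17.3 kcal/mol reaction energy between the minima at the two ends of the path, in electronic energy at B3LYP-D3(BJ)/def2-SVP in the gas phase.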